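Let us look at what is drawn. The reactant is `C[CH2:1][NH:7][CH:3]=[O:4]`: C1 is a methylene carbon that bears a methyl group and is bonded to N7. N7 carries one hydrogen and is bonded to the formyl carbon C3, which has a double bond to O4. In the product `[H]/[N:7]=[CH:3]/[O:4][CH2:1]C` the same methylene carbon is bonded to O4. Between the two pictures C1-N7 breaks and C1-O4 forms, while N7-C3 rises to a double bond and C3-O4 drops to a single bond. C1, N7, C3 and O4 are the reacting atoms, and at the transition state they form a ring of four atoms.

What would one say from the structures alone? The forecaster reasoned that a saturated carbon shifting from nitrogen to oxygen would have to flatten its three other groups. It also expected the small ring to compress the angles at the formyl carbon. The forecaster thought the product should lie above the reactant, since the delocalisation of the nitrogen lone pair would be only partly recovered. From both effects it expected a very high barrier. The forecaster inferred that nitrogen would have largely let go of the migrating carbon while oxygen would only have begun to bind it, so the breaking bond should be further along. It pictured both contacts as long, and it expected oxygen to sit a little closer than nitrogen.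

The saddle point and the energies at B97-D3/def2-mSVP are those of the data set of Grambow, Pattanaik and Green: enthalpies in the gas phase, each side as the set optimised it. The set checked that the motion of the imaginary mode fits the bonds that change and reports no path followed down from the saddle point. Bond orders (Wiberg, IAO basis) and IAO charges are ours, at B3LYP-D3(BJ)/def2-SVP on the set's geometries, as is any energy named at that level.

We begin with the geometry of the ring, where the optimised saddle point has C1-O4 at 2.18 Å and C1-N7 at 2.26 Å at the transition state. For the contact to oxygen, the forecast of 2.05 Å for C1-O4 came out 0.13 Å too short, which counts as a hit. The forecast of 2.15 Å for C1-N7 came out 0.11 Å too short, which counts as a hit. For scale, we set these beside C1-N7 at 1.46 Å in the reactant and C1-O4 at 1.45 Å in the product.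

How much bonding does C1 keep to each neighbour? In the bond orders we find a C1-O4 bond order of 0.36 at the transition state and a C1-N7 bond order of 0.38. Comparing the two bonds at C1: the forecast that C1-N7 would be further along than C1-O4 at the transition state holds: at the transition state, C1-N7 is further along than C1-O4; by the shares of their change, 62% for C1-N7 and 39% for C1-O4. The backbone of the ring shows an N7-C3 bond order of 1.60 and a C3-O4 bond order of 1.41. As to where the saddle point stands between the two sides, the saddle point is central.

Now the energies. The calculation gives a 60.0 kcal/mol barrier above the reactant. On that height, the blind forecast of 68.0 kcal/mol for the barrier came out 8.0 kcal/mol too high. The two sides are separated by a 16.8 kcal/mol reaction energy. For the way back we are left with a reverse barrier of 43.2 kcal/mol above the product.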